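The structures as drawn, `O=c1o[cH:1][cH:5][cH:9][cH:7]1.C/[CH:2]=[CH:6]\CO>>C[C@@H:2]1[C@H:1]2OC(=O)[C@H:7]([CH:9]=[CH:5]2)[C@@H:6]1CO`, put the ring oxygen on C1 and the ring carbonyl carbon next to C7, while on the alkene C2 bears a methyl group and C6 a hydroxymethyl group. The alkene is drawn cis, and each of its two carbons carries one substituent and one hydrogen. The step drawn here, read from left to right, is a Diels-Alder reaction of a 2-pyrone with an alkene. Two bonds form, C7-C6 and C1-C2. In the product, C6-C2 drops to a single bond, C7-C9 drops to a single bond, C5-C1 drops to a single bond and C9-C5 rises to a double bond. The ring oxygen and the carbonyl carbon stay in place as a bridge between C1 and C7, and the new ring runs through C1, C2, C6, C7, C9 and C5.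

What height of barrier should such a pair have? The forecaster reasoned that the ester group in the ring would draw density from the diene. It reasoned that the methyl and hydroxymethyl groups would act as weak donors. Both new bonds would form at substituted carbons, and that should slow the step. The ring would hold the diene in its reactive shape, but the forecaster mistakenly judged that this would do nothing for the electronic barrier, when in fact it saves the energy that an open-chain diene usually spends to reach that shape. The delocalisation of the ring would be given up at the transition state, and that was expected to raise the barrier further. For the overall energy, the forecaster reasoned that trading two pi bonds for two sigma bonds should be strongly favourable. Loss of the ring's delocalisation and a bicyclic product with two adjacent substituents were expected to trim that gain.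

From here on, energies are given in electronic energy at ωB97M-V/def2-TZVP//B3LYP-D3(BJ)/def2-SVP in the gas phase and a barrier is counted from the separated molecules, unless something else is named. How high is the climb to the saddle point? The calculation finds an 18.4 kcal/mol barrier in electronic energy above the separated molecules at ωB97M-V/def2-TZVP//B3LYP-D3(BJ)/def2-SVP in the gas phase. The blind forecast of 26.0 kcal/mol for the barrier in electronic energy above the separated molecules at ωB97M-V/def2-TZVP//B3LYP-D3(BJ)/def2-SVP in the gas phase lies 7.6 kcal/mol over the calculated value.

Turning to the level of theory, with the saddle point and the minima on both sides kept as optimised at B3LYP-D3(BJ)/def2-SVP, the barrier in electronic energy above the separated molecules in the gas phase comes to 15.0 kcal/mol at B3LYP-D3(BJ)/def2-SVP, 15.2 kcal/mol at M06-2X/6-31G(d), 18.1 kcal/mol at M06-2X/def2-TZVP, 17.9 kcal/mol at ωB97X-D/def2-SVP and 18.4 kcal/mol at ωB97M-V/def2-TZVP. Against the geometry's own level, going from B3LYP-D3(BJ)/def2-SVP to M06-2X/6-31G(d)//B3LYP-D3(BJ)/def2-SVP, in electronic energy in the gas phase, moves the barrier, counted from the separated molecules, by 0.2 kcal/mol: the two values count as about the same. In the same comparison, going from B3LYP-D3(BJ)/def2-SVP to M06-2X/def2-TZVP//B3LYP-D3(BJ)/def2-SVP, in electronic energy in the gas phase, raises the barrier, counted from the separated molecules, by 3.1 kcal/mol. Beside it, going from B3LYP-D3(BJ)/def2-SVP to ωB97X-D/def2-SVP//B3LYP-D3(BJ)/def2-SVP, in electronic energy in the gas phase, raises the barrier, counted from the separated molecules, by 2.9 kcal/mol.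

Where the step leads comes last. The step has a reaction energy of -31.7 kcal/mol in electronic energy between the separate, relaxed molecules of the two sides at ωB97M-V/def2-TZVP//B3LYP-D3(BJ)/def2-SVP in the gas phase. The blind forecast of -15.0 kcal/mol for the reaction energy in electronic energy between the separate, relaxed molecules of the two sides at ωB97M-V/def2-TZVP//B3LYP-D3(BJ)/def2-SVP in the gas phase lies 16.7 kcal/mol over the calculated value. The path has a reaction energy of -22.4 kcal/mol in electronic energy between the minima at the two ends of the path at ωB97M-V/def2-TZVP//B3LYP-D3(BJ)/def2-SVP in the gas phase. The same path has a reaction energy of -13.7 kcal/mol in electronic energy between the minima at the two ends of the path at B3LYP-D3(BJ)/def2-SVP in the gas phase.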